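In the reaction `C[C:1]#[N+:3][CH-:9][C:5](Oc1ccccc1)=[CH2:8]>>C[C:1]1=[N:3][CH:9]=[C:5](Oc2ccccc2)[CH2:8]1`, a methyl group sits on C1, a phenoxy group sits on C5, and C8 is a methylene end. N3 carries the formal positive charge and C9 the formal negative charge, and C9 is bonded to both N3 and C5. C1-C8 is the one bond drawn as new. C1-N3 is drawn triple on the left and double on the right, C5-C8 drops to a single bond, and C9-C5 rises to a double bond. The product holds a five-membered ring. As drawn, from left to right, this step is a 1,5-electrocyclisation of a C-vinyl nitrile ylide. How high is the barrier of this step, and what becomes of that height when the kind of energy or the level of theory is changed? What follows is electronic energy at ωB97M-V/def2-TZVP on geometries from B3LYP-D3(BJ)/def2-SVP in the gas phase wherever nothing else is named, with each barrier counted from the reactant at its lowest located minimum. For the bare electronic energy, the calculation finds a barrier of 11.4 kcal/mol in electronic energy above the reactant at its lowest located minimum at ωB97M-V/def2-TZVP//B3LYP-D3(BJ)/def2-SVP in the gas phase. The next kind of energy brings in the zero-point energy, and the step has a barrier of 11.1 kcal/mol in electronic energy with zero-point energy above the reactant at its lowest located minimum at ωB97M-V/def2-TZVP//B3LYP-D3(BJ)/def2-SVP in the gas phase. Enthalpy comes next, with a barrier of 10.4 kcal/mol in enthalpy above the reactant at its lowest located minimum at ωB97M-V/def2-TZVP//B3LYP-D3(BJ)/def2-SVP in the gas phase. Free energy in the harmonic treatment brings a barrier of 12.7 kcal/mol in free energy (harmonic, 1 atm) above the reactant at its lowest located minimum at ωB97M-V/def2-TZVP//B3LYP-D3(BJ)/def2-SVP in the gas phase. The standard state is the next thing to vary, and the harmonic treatment then shows a barrier of 12.7 kcal/mol in free energy (harmonic, 1 M) above the reactant at its lowest located minimum at ωB97M-V/def2-TZVP//B3LYP-D3(BJ)/def2-SVP in the gas phase. The treatment of low modes after Grimme places each vibration's entropy between that of a harmonic oscillator and that of a free rotor, closer to the rotor the softer the vibration, and leaves zero-point energy and enthalpy harmonic. With low modes handled this way, the saddle point has a barrier of 12.0 kcal/mol in free energy (low modes after Grimme, 1 atm) above the reactant at its lowest located minimum at ωB97M-V/def2-TZVP//B3LYP-D3(BJ)/def2-SVP in the gas phase. The other standard state gives a barrier of 12.0 kcal/mol in free energy (low modes after Grimme, 1 M) above the reactant at its lowest located minimum at ωB97M-V/def2-TZVP//B3LYP-D3(BJ)/def2-SVP in the gas phase. The same steps can be taken on the level of the geometries themselves. There, going from electronic energy to free energy (harmonic, 1 atm) at B3LYP-D3(BJ)/def2-SVP in the gas phase raises the barrier, counted from the reactant at its lowest located minimum, by 1.3 kcal/mol. For the low-mode treatment, going from electronic energy to free energy (low modes after Grimme, 1 atm) at B3LYP-D3(BJ)/def2-SVP in the gas phase moves the barrier, counted from the reactant at its lowest located minimum, by 0.6 kcal/mol, which counts as about the same. Now the kind of energy stays fixed and the method changes, on the same structures. Side by side, on the geometries optimised at B3LYP-D3(BJ)/def2-SVP, the saddle point's and those of the minima on both sides, the barrier in electronic energy above the reactant at its lowest located minimum in the gas phase comes to 13.6 kcal/mol at B3LYP-D3(BJ)/def2-SVP, 13.1 kcal/mol at M06-2X/6-31G(d), 13.3 kcal/mol at ωB97X-D/def2-SVP, 12.9 kcal/mol at ωB97X-D/def2-TZVP and 11.4 kcal/mol at ωB97M-V/def2-TZVP. Taken one at a time, set against B3LYP-D3(BJ)/def2-SVP, M06-2X/6-31G(d)//B3LYP-D3(BJ)/def2-SVP moves the barrier, counted from the reactant at its lowest located minimum, by 0.5 kcal/mol, which counts as about the same, both in electronic energy in the gas phase. Next, set against B3LYP-D3(BJ)/def2-SVP, ωB97X-D/def2-SVP//B3LYP-D3(BJ)/def2-SVP moves the barrier, counted from the reactant at its lowest located minimum, by 0.3 kcal/mol, which counts as about the same, both in electronic energy in the gas phase. Then, set against B3LYP-D3(BJ)/def2-SVP, ωB97X-D/def2-TZVP//B3LYP-D3(BJ)/def2-SVP moves the barrier, counted from the reactant at its lowest located minimum, by 0.7 kcal/mol, which counts as about the same, both in electronic energy in the gas phase. Where does the step lead? The ring closure has a reaction energy of -47.2 kcal/mol in electronic energy between the minima at the two ends of the path at ωB97M-V/def2-TZVP//B3LYP-D3(BJ)/def2-SVP in the gas phase. The path also shows a reaction energy of -39.3 kcal/mol in electronic energy between the minima at the two ends of the path at B3LYP-D3(BJ)/def2-SVP in the gas phase.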